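`[CH2:7]=[N+:9]=[N-:3].CC(C)[C:4](C)=[CH2:1]`

The question is what exchanging the isopropyl group on C4 for a nitro group does to the barrier and the transition state of the cycloaddition of diazomethane, `[CH2:7]=[N+:9]=[N-:3]`, to an alkene. Start with the drawn structures. The isopropyl member pairs diazomethane with `[CH2:1]=[C:4](C)C(C)C`, and the nitro member pairs it with `[CH2:1]=[C:4](C)[N+](=O)[O-]`. In both alkenes C1 is a methylene end that bears only hydrogens, and C4 bears a methyl group and the group that varies. The change sits directly on C4, an atom that gains a bond, and C1 is its neighbour across the double bond. In the product, `CC(C)[C@:4]1(C)[CH2:1][CH2:7][N:9]=[N:3]1` for the isopropyl member, N3 is joined to C4 and C7 to C1, and a ring of five atoms closes. The new bonds are C7-C1 and N3-C4, and C1-C4 and C7-N9 each drop to a single bond.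

The forecaster reasoned that diazomethane would act as a nucleophilic dipole and that its reactivity would depend on how low the empty orbital of the alkene would lie. It expected the isopropyl group to push that orbital up and to hinder the approach of the dipole at C4. The forecaster expected the nitro group to pull the same orbital down sharply and to polarize the double bond. It reasoned that C1 would then suit the attack of C7 and that the nitro group would take up the negative charge developing on the alkene side. The forecaster concluded that the nitro member should have the lower barrier, and it guessed a figure for the gap.

The level is ωB97M-V/def2-TZVP//B3LYP-D3(BJ)/def2-SVP in the gas phase and the energies are given in electronic energy, unless something else is named; a barrier is counted from the separated molecules. On the direction of the effect, the blind forecast that the nitro member would have the lower barrier holds: the barrier in electronic energy above the separated molecules at ωB97M-V/def2-TZVP//B3LYP-D3(BJ)/def2-SVP in the gas phase for the nitro member, 9.4 kcal/mol, is lower than that for the isopropyl member, 17.4 kcal/mol. The blind forecast of 5.0 kcal/mol for the gap by which the nitro member would lie below the other, both barriers taken in electronic energy above the separated molecules at ωB97M-V/def2-TZVP//B3LYP-D3(BJ)/def2-SVP in the gas phase, came out 3.0 kcal/mol too small. In the calculation, the barrier in electronic energy above the separated molecules at ωB97M-V/def2-TZVP//B3LYP-D3(BJ)/def2-SVP in the gas phase of the isopropyl member lies 8.0 kcal/mol above that of the nitro member. For comparison, the barrier in electronic energy above the separated molecules at B3LYP-D3(BJ)/def2-SVP in the gas phase for the isopropyl member, 13.4 kcal/mol, is higher than that for the nitro member, 5.6 kcal/mol.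

Now to the two transition states, taken bond by bond. The varied group stands on C4. The bond to ask about next is N3-C4, the one that reaches that atom. In the optimised structures, N3-C4 at the transition state of the nitro member, 2.48 Å, is longer than that bond at the transition state of the isopropyl member, 2.33 Å. For the bond at the methylene end, C7-C1 at the transition state of the nitro member, 2.15 Å, is shorter than that bond at the transition state of the isopropyl member, 2.25 Å. How far the bonds have come needs a measure. The bond orders are of Wiberg's kind, in the IAO basis, at B3LYP-D3(BJ)/def2-SVP. On that measure, the mean share of their change in bond order that the two forming bonds have made at the transition state of the nitro member, 29%, and that at the transition state of the isopropyl member, 32%, are about the same. Bond against bond, C7-C1 is further along than N3-C4 at the transition state of the nitro member. How evenly do the two bonds change? The synchronicity at the transition state of the isopropyl member, 0.88, is larger than that at the transition state of the nitro member, 0.67. Where on the path do the two saddle points lie? The transition state is early in both members. And where does the step end? The reaction energy in electronic energy between the separate, relaxed molecules of the two sides at ωB97M-V/def2-TZVP//B3LYP-D3(BJ)/def2-SVP in the gas phase for the nitro member, -39.2 kcal/mol, is higher than that for the isopropyl member, -40.5 kcal/mol.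

Does the N3-C4 distance at the transition state go along with the barrier in this pair?

In this pair the lower barrier in electronic energy above the separated molecules at ωB97M-V/def2-TZVP//B3LYP-D3(BJ)/def2-SVP in the gas phase goes with the longer N3-C4 distance at the transition state.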